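Student: This ketene and this aldehyde can close to either of two lactones, so which path has the lower barrier, and what separates the two transition states?

Tutor: Begin with the drawing. In `CC(C)[CH:3]=[C:5]=O` C3 carries an isopropyl group and one hydrogen, and it is doubly bonded to C5, the central carbon of the ketene, which also carries the terminal oxygen. In `Fc1cc(F)cc([CH:9]=[O:7])c1` C9 carries one hydrogen and a phenyl ring with two fluorine atoms, and it is doubly bonded to O7. Put the two molecules together as `CC(C)[CH:3]=[C:5]=O.Fc1cc(F)cc([CH:9]=[O:7])c1>>CC(C)[C@@H:3]1[C:5](=O)[O:7][C@H:9]1c1cc(F)cc(F)c1`: C3-C9 forms and C5-O7 forms, while C3-C5 drops to a single bond and C9-O7 drops to a single bond. Both products hold a four-membered lactone ring.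

Both paths make the same new bonds, and each goes by the name of its product. The trans lactone path ends in `CC(C)[C@@H:3]1[C:5](=O)[O:7][C@H:9]1c1cc(F)cc(F)c1` and the cis lactone path ends in `CC(C)[C@H:3]1[C:5](=O)[O:7][C@H:9]1c1cc(F)cc(F)c1`. These two products differ only in the relative arrangement of the isopropyl group on C3 and the aryl ring on C9.

What should one expect from the structures alone? The forecaster pictured a crossed approach of the two molecules. The forecaster reasoned that the aldehyde would come in from the side of the hydrogen on C3 and that the isopropyl group would be avoided that way. The forecaster thought that the aryl ring could sit over the developing negative charge of the ketene fragment on the way to the cis lactone. The trans arrangement would lose that contact and would push the aldehyde hydrogen toward the isopropyl group. The forecaster argued that repulsion between the isopropyl group and the aryl ring would grow only beyond the barrier and that it would penalise the cis product more than the cis transition state. The forecaster expected that the cis lactone path would have the lower barrier, and it guessed a size for the gap between the two.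

As a convention, barriers are counted from the separated molecules; unless something else is named they are given in electronic energy, in the gas phase, at ωB97M-V/def2-TZVP//B3LYP-D3(BJ)/def2-SVP. On the order of the two paths, the blind forecast that the cis lactone path would have the lower barrier does not hold: the barrier in electronic energy above the separated molecules at ωB97M-V/def2-TZVP//B3LYP-D3(BJ)/def2-SVP in the gas phase on the cis lactone path, 24.0 kcal/mol, is higher than that on the trans lactone path, 22.5 kcal/mol. The blind forecast of 1.5 kcal/mol for the gap by which the cis lactone path would lie below the other, both barriers taken in electronic energy above the separated molecules at ωB97M-V/def2-TZVP//B3LYP-D3(BJ)/def2-SVP in the gas phase, came out 3.0 kcal/mol too large.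

The barrier in electronic energy above the separated molecules at ωB97M-V/def2-TZVP//B3LYP-D3(BJ)/def2-SVP in the gas phase of the trans lactone path lies 1.5 kcal/mol below that of the cis lactone path, and the trans lactone path is favoured over the cis lactone path, of the paths computed. Beside these stands a second pair of barriers: the barrier in electronic energy above the separated molecules at B3LYP-D3(BJ)/def2-SVP in the gas phase on the cis lactone path, 18.9 kcal/mol, is higher than that on the trans lactone path, 16.4 kcal/mol. Turning from the barriers to the products, the reaction energy in electronic energy between the separate, relaxed molecules of the two sides at ωB97M-V/def2-TZVP//B3LYP-D3(BJ)/def2-SVP in the gas phase on the cis lactone path, -32.6 kcal/mol, and that on the trans lactone path, -33.1 kcal/mol, are about the same.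

Now walk each path to its saddle point, and take the bond lengths there. The trans lactone path shows 2.53 Å for C3-C9 and 1.66 Å for C5-O7 at the transition state of the trans lactone path. Across on the other path, the saddle point has 2.40 Å for C3-C9 and 1.74 Å for C5-O7 at the transition state of the cis lactone path.

Lengths alone leave open how far each bond has come, and for that we need a second measure. For this measure, bond orders are Wiberg bond orders in the IAO basis, at B3LYP-D3(BJ)/def2-SVP. Looking inside the trans lactone path, at the transition state of the trans lactone path, C5-O7 is further along than C3-C9. Now set the two paths side by side and ask about the forming bonds as a pair: the mean share of their change in bond order that the two forming bonds have made at the transition state of the cis lactone path, 36%, and that at the transition state of the trans lactone path, 39%, are about the same.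

How evenly do the two new bonds develop on each path? The synchronicity at the transition state of the cis lactone path, 0.76, is larger than that at the transition state of the trans lactone path, 0.65.

And where on the way from the separated molecules to the lactone do these saddle points stand? The transition state is early in both paths.

One question remains: does the C3-C9 distance at the transition state go along with the barrier in this pair?

In this pair the lower barrier in electronic energy above the separated molecules at ωB97M-V/def2-TZVP//B3LYP-D3(BJ)/def2-SVP in the gas phase goes with the longer C3-C9 distance at the transition state.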